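Bonds to make, as drawn in `C1COC([C:2]#[N+:3][S-:9])O1.COC(=O)[C:5]#[C:6]C(F)(F)F>>COC(=O)[c:5]1[c:2](C2OCCO2)[n:3][s:9][c:6]1C(F)(F)F`: C2-C5 and S9-C6. The step drawn here, read from left to right, is a 1,3-dipolar cycloaddition of a nitrile sulfide to an alkyne.

The left side holds two molecules. The nitrile sulfide is `C1COC([C:2]#[N+:3][S-:9])O1`: C2 is triply bonded to N3, N3 carries the formal plus charge, and S9, at the end of the chain, carries the formal minus charge. The substituent on C2 is a dioxolane ring, joined through its carbon between the two oxygens. The alkyne is `COC(=O)[C:5]#[C:6]C(F)(F)F`, with C5 and C6 as the two triply bonded carbons. C5 bears the methyl ester group and C6 bears the trifluoromethyl group.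

The right side is one molecule, `COC(=O)[c:5]1[c:2](C2OCCO2)[n:3][s:9][c:6]1C(F)(F)F`. Its core is an isothiazole, a five-membered ring of three carbons, one nitrogen and one sulfur. The pairing as drawn: C2-C5 joins the nitrile carbon to the ester-bearing alkyne carbon, and S9-C6 joins the sulfur to the carbon with the trifluoromethyl group. Both are new sigma bonds, and they close the ring. No bond is drawn as breaking, and no atom leaves either molecule. What gives way is multiple bonding: C2-N3 and C5-C6 are triple on the left and ring bonds on the right. The formal charges on N3 and S9 are gone on the product side. The ester group and the dioxolane ring end on neighbouring ring atoms, C5 and C2.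

The two reaction energies told here are taken between the separate, relaxed molecules of the two sides, as the product side's energy less the reactant side's; throughout this class two molecules become one; energies, geometries and harmonic frequencies alike come from B3LYP-D3(BJ)/def2-SVP, gas phase; free energies are for ideal gases at 298.15 K, each species at 1 atm. In electronic energy the reaction energy is -91.8 kcal/mol, in free energy -70.4 kcal/mol: this step's correction comes to +21.4 kcal/mol. Two molecules end as one, so free motion has turned into vibration: the entropy term alone comes to +18.9 kcal/mol; zero-point energy and thermal enthalpy make up the other +2.5 kcal/mol of the correction. Across all classes, over 22,021 computed steps in which two molecules become one (none larger than 28 non-hydrogen atoms), the median of the corrections is +18.1 kcal/mol and four in five fall between +16.1 kcal/mol and +19.7 kcal/mol; so a step of no known class is estimated by its electronic reaction energy plus 18.1 kcal/mol, with 2.0 kcal/mol as the margin. The margin is too narrow for some kinds of joining, though, whose correction is only about 15 kcal/mol. Narrowed to this class (396 counted steps) the median correction is +17.4 kcal/mol and four in five fall between +15.9 kcal/mol and +19.4 kcal/mol; this step lies over that range. The reaction energy in free energy of a further step of this class is estimated by its electronic reaction energy plus 17.4 kcal/mol, the margin being 2.0 kcal/mol (how far that range reaches from its median); such a margin covers the correction alone and says nothing of how accurate either reaction energy is. On this step, by the count of molecules alone, -91.8 kcal/mol plus 18.1 kcal/mol gives -73.7 kcal/mol, 3.3 kcal/mol from the computed -70.4 kcal/mol: outside the count's margin of 2.0 kcal/mol. With the class known, -91.8 kcal/mol plus 17.4 kcal/mol comes to -74.4 kcal/mol, which leaves 4.0 kcal/mol to the computed -70.4 kcal/mol, outside the class's margin of 2.0 kcal/mol; on this step the rule by the count of molecules is the closer of the two.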